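`C1CC[CH:4]=[N+:8]([O-:5])C1.C[N:3]=[CH2:9]`

A ring methylene group stands next to C4, another stands next to N8, and a methyl group is bonded to N3 in `C1CC[CH:4]=[N+:8]([O-:5])C1.C[N:3]=[CH2:9]>>C[N:3]1[C@H:4]2CCCC[N:8]2[O:5][CH2:9]1`. The step drawn here, read from left to right, is a 1,3-dipolar cycloaddition of a nitrone to an imine. The nitrone `[O-:5][N+:8]1=[CH:4]CCCC1` is a six-membered ring of five carbon atoms and N8. C4 bears one hydrogen and is double-bonded to N8, which carries the formal positive charge. O5, bonded to N8, carries the formal negative charge. The imine `[CH2:9]=[N:3]C` has a double bond between N3 and C9, and C9 is a methylene end. C4-N3 forms and O5-C9 forms. C4-N8 drops to a single bond, and N3-C9 drops to a single bond. The product `C[N:3]1[CH2:9][O:5][N:8]2CCCC[C@H:4]12` has a new ring through N3, C4, N8, O5 and C9, and neither N8 nor O5 carries a formal charge. C4 now bears N3, N8, one hydrogen and a ring methylene group, and it is a stereocentre with its configuration drawn. C9 now bears O5 and N3. B3LYP-D3(BJ)/def2-SVP, gas phase, for energies, geometries and harmonic frequencies alike; in this class two molecules meet at the saddle point, and both barriers count from the separated molecules. The energy that vibrations keep at absolute zero, the zero-point energy, differs between starting point and saddle point: that difference is added to the electronic barrier. This step's barrier is 4.9 kcal/mol in electronic energy and 7.1 kcal/mol with zero-point energy: a correction of +2.2 kcal/mol. In the 64 steps counted for this class the median correction is +2.0 kcal/mol, four in five from +1.6 kcal/mol to +2.2 kcal/mol; this step's correction lies at the upper end of that range. Adding 2.0 kcal/mol to the electronic barrier of each of these steps gave the one with zero-point energy to within 0.4 kcal/mol in at least four cases in five: the margin to keep. Checked on this step itself: 6.9 kcal/mol from the rule, 7.1 kcal/mol from the calculation, a distance of 0.2 kcal/mol, inside the margin.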